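At the reactant end of the path stand two partners, and the step as drawn is `O=C(C(F)(F)F)[C:9]#[N+:4][S-:1].CC[C:5](C1CC1)=[O:3]>>CC[C@:5]1(C2CC2)[C:9](C(=O)C(F)(F)F)=[N:4][S:1][O:3]1`. The step drawn here, read from left to right, is a 1,3-dipolar cycloaddition of a nitrile sulfide to a carbonyl group. This way round is computed here as a rival to the other one; whether partners of these two kinds take it in an experiment is not said here.

One partner carries a chain of three atoms, C9, N4 and S1. C9 is triple-bonded to N4, N4 bears the formal positive charge, and S1, at the end of the chain, bears the formal negative charge. C9 also carries a trifluoroacetyl group. The other partner is a ketone: C5 is double-bonded to O3 and carries an ethyl group and a cyclopropyl group. The two ends of the chain are C9 and S1, and the two atoms of the ketone's carbonyl group are C5 and O3. The right-hand side of the drawing joins them in pairs: C9-C5 forms, and S1-O3 forms. C5-O3 drops to a single bond, and C9-N4 is drawn as a double bond in place of the triple bond. The formal charges are gone on the right-hand side. The new ring has five atoms. Going round it, the sequence runs C5, C9, N4, S1, O3. The trifluoroacetyl group stays on C9, and C5 now carries four different substituents: the ethyl group, the cyclopropyl group, O3 and C9. The ethyl group and the cyclopropyl ring are drawn alike on both sides.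

Unless something else is named, an energy here is an electronic energy at B3LYP-D3(BJ)/def2-SVP in the gas phase, and a barrier is counted from the complex of the two partners. In the same way, by bond order is meant the Wiberg bond order in the IAO basis. Along the path, the atoms to look at are C9 with C5 and S1 with O3. 2% into the stretch of the path in which the bonds change, the electronic energy at B3LYP-D3(BJ)/def2-SVP in the gas phase stands at 11.5 kcal/mol above the complex of the two partners; C9-C5 is 2.46 Å long (bond order 0.06), S1-O3 is 2.76 Å long (0.04).

Where on the path does the transition state lie? The transition state comes at 47% of the stretch of the path in which the bonds change. How high is it? The transition state presents a barrier in electronic energy above the complex of the two partners at B3LYP-D3(BJ)/def2-SVP in the gas phase that comes to 22.4 kcal/mol. Beside it stands a barrier in electronic energy above the complex of the two partners at ωB97M-V/def2-TZVP//B3LYP-D3(BJ)/def2-SVP in the gas phase that comes to 21.8 kcal/mol. How far have the bond changes come there? Judged by how far the bond changes have come at the transition state, 39% on average (under 40% early, over 60% late), the transition state is early; the per cent of the stretch says where it lies on the way, which is another measure. The path has a single stage.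

Now to C9-C5 and S1-O3 once more. 97% into the stretch of the path in which the bonds change, the electronic energy at B3LYP-D3(BJ)/def2-SVP in the gas phase stands at 0.2 kcal/mol above the complex of the two partners; C9-C5 is 1.57 Å long (bond order 0.92), S1-O3 is 1.92 Å long (0.77). At 97% of that stretch the path is not yet at its end: the energy there lies 9.0 kcal/mol above the minimum at the product end of the path. The calculation gives a -8.8 kcal/mol reaction energy in electronic energy between the minima at the two ends of the path at B3LYP-D3(BJ)/def2-SVP in the gas phase. This step's reaction energy is better taken from ωB97M-V/def2-TZVP, which on the same geometries gives -25.5 kcal/mol.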